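`C1CC1[C:6]1=[CH:3][CH:9]=[CH:7][CH2:4][S:5]1`

Study notes on one step. A cyclopropyl group sits on C6, right next to sulfur, and the other neighbour of S5 is C4, a methylene carrying two hydrogens. The step as drawn: `C1CC1[C:6]1=[CH:3][CH:9]=[CH:7][CH2:4][S:5]1>>C1CC1[C:6](=[S:5])/[CH:3]=[CH:9]\[CH:7]=[CH2:4]`. As drawn, from left to right, this step is a six-electron ring opening of a 2H-thiopyran, in which the bond from sulfur to the saturated ring carbon breaks, to an open-chain thiocarbonyl compound with a cis middle double bond. The reactant is a six-membered ring of S5, C6, C3, C9, C7 and C4, with C3-C6 and C7-C9 drawn double and C9-C3 drawn single between them. C3, C9 and C7 each bear one hydrogen. S5-C4 breaks and the ring opens into a chain. S5-C6 rises to a double bond, leaving sulfur terminal on C6. C3-C6 drops to a single bond, and C7-C9 drops to a single bond. C9-C3 rises to a double bond. C4-C7 rises to a double bond, making C4 a terminal methylene. Barriers from the reactant at its lowest located minimum, in electronic energy, in the gas phase, on geometries optimised at B3LYP-D3(BJ)/def2-SVP. The barrier of this step: 24.0 kcal/mol at B3LYP-D3(BJ)/def2-SVP; 24.6 kcal/mol at B3LYP-D3(BJ)/def2-TZVP; the move, +0.6 kcal/mol. The moves of 290 steps computed alike in its class have the median +0.3 kcal/mol; between +0.1 kcal/mol and +0.7 kcal/mol fall eight of ten moves: this step lies inside that span. A small median move, +0.3 kcal/mol: the allowance is what to mind; the class's median added to the barrier at B3LYP-D3(BJ)/def2-SVP estimates the barrier at B3LYP-D3(BJ)/def2-TZVP for a next step computed alike, 0.4 kcal/mol being the allowance: for eight of ten or more of the counted steps the allowance was enough. By themselves this step's two barriers differ by 0.6 kcal/mol; the sum with the median, 24.3 kcal/mol, is 0.3 kcal/mol off, within the allowance. This step is itself among the 290 steps counted. With the geometries unchanged, a better level, ωB97M-V/def2-TZVP, gives this step a barrier of 31.7 kcal/mol.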